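The dimethoxyboryl member: `COB(OC)[C@H]1C[C@H:3]2[CH:8]=[N:7][C@@H:2]1[N:1]=[N:9]2>>COB(OC)[C@H]1C[CH:3]=[CH:8][N:7]=[CH:2]1.[N:9]#[N:1]`. The hydrogen member: `C1C[C@H:2]2[N:1]=[N:9][C@@H:3]1[CH:8]=[N:7]2>>C1C[CH:2]=[N:7][CH:8]=[CH:3]1.[N:9]#[N:1]`.

One class holds both reactions shown: taken from left to right as drawn, either one is a retro-Diels-Alder loss of dinitrogen from the bridged adduct of an azine and an alkene or allene.

The dimethoxyboryl member and the hydrogen member share one skeleton and one set of bond changes. Each has a single bridged molecule on the left-hand side, and two molecules on the right-hand side: a six-membered ring holding one nitrogen atom, and dinitrogen. On the left, the bridgeheads C2 and C3 are joined by three bridges of two atoms each: N1 and N9, C8 and N7, and two ring carbons that carry no label. In each member, C3-N9 breaks and N1-C2 breaks. N9-N1 rises to a triple bond, in the dinitrogen of the right-hand side. C2-N7 rises to a double bond, C3-C8 rises to a double bond, and N7-C8 drops to a single bond. The one group changed stands on the unlabelled ring carbon bonded to C2: a dimethoxyboryl group in the dimethoxyboryl member, a hydrogen atom in the hydrogen member. That carbon is next to C2 on both sides, and a methylene carbon separates it from C3. None of its own bonds changes.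

What is compared throughout is the reaction energy at B3LYP-D3(BJ)/def2-SVP in the gas phase; structures are not part of the comparison: reactants and products are those of B3LYP-D3(BJ)/def2-SVP, and so are the harmonic frequencies; lower means more negative or less positive, and a lower member is named only where the two differ by more than 1.0 kcal/mol; right-hand side less left-hand side, taken between the separate, relaxed molecules of the two sides: that is either member's reaction energy; free energy is meant at 298.15 K, with each molecule as an ideal gas at 1 atm; both reactions split one molecule into two; the entropy gained with the new free motion enters only the free energy, with a minus sign.

In electronic energy, -29.0 kcal/mol is computed as the reaction energy of the dimethoxyboryl member, -30.2 kcal/mol as that of the hydrogen member; the difference comes to 1.2 kcal/mol, and the lower value belongs to the hydrogen member.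

Taken in free energy, the reaction energy is -44.8 kcal/mol in the dimethoxyboryl member's case and -45.6 kcal/mol in the hydrogen member's; with a difference of 0.8 kcal/mol no lower member is named.

The hydrogen member's reaction energy less the dimethoxyboryl member's equals the energy of an exchange on paper, in which the hydrogen member's reaction runs forwards and the dimethoxyboryl member's backwards.

The dimethoxyboryl member's reaction energy shifts by -15.8 kcal/mol between electronic energy and free energy; the hydrogen member's shifts by -15.4 kcal/mol: the difference goes from -1.2 kcal/mol to -0.8 kcal/mol, a change of 0.4 kcal/mol.

From 385 reactions of this class 416 pairs were formed and counted: a pair's difference changes by a median of 0.2 kcal/mol, against 15.3 kcal/mol for a reaction energy alone, both as sizes; in eight pairs out of ten the change is 0.4 kcal/mol or less; a lower member is named in electronic energy in 191 pairs; in free energy that member stays lower in 174, gives way in none, and the call is too close in 17; this pair is one of the pairs counted for the class.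

If a pair is a new one of this class, the difference in electronic energy is kept as the estimate in free energy, with 0.4 kcal/mol either way covering eight cases out of ten; of the 191 ranked pairs the ranking survives in 174; for a single reaction energy the median shift is 15.3 kcal/mol: at least twice a difference's 0.2 kcal/mol; what is measured is the change of the kind of energy, not the error of the harmonic treatment.

Carried over unchanged, this pair's difference would be off by 0.4 kcal/mol, within the 0.4 kcal/mol allowed; the hydrogen member lies lower in electronic energy, while in free energy no lower member can be named.

How often such an estimate holds was counted on some computed cases of the class; for further cases it may hold less often.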